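`CC(C)(C)Oc1ccc(-[c:4]2[n:6][s:8][c:7](=O)[o:1]2)o1>>CC(C)(C)Oc1ccc([C:4]#[N+:6][S-:8])o1.O=[C:7]=[O:1]`

`O=[c:7]1[o:1][c:4](-c2ccc(-c3cc(F)cc(F)c3)o2)[n:6][s:8]1>>O=[C:7]=[O:1].Fc1cc(F)cc(-c2ccc([C:4]#[N+:6][S-:8])o2)c1`

Read from left to right, both reactions drawn here are of one class: each is a loss of carbon dioxide from a 1,3,4-oxathiazol-2-one to a nitrile sulfide.

One thing differs between the two starting materials: the group on the furan ring. In the tert-butoxy member that group is bonded to a furan carbon through its oxygen; in the 3,5-difluorophenyl member a phenyl ring bearing two fluorines is bonded to the same furan carbon through a carbon-carbon bond. The rest of the molecule is common to both. Each is a furan with two substituents, one on each carbon flanking the furan oxygen. One of these carbons carries the changed group, and the other carries a five-membered heterocycle through C4. That heterocycle runs C4, N6, S8, C7, O1 and back to C4, and C7 also bears a carbonyl oxygen. Two ring bonds break, C4-O1 and S8-C7, and no new bond forms between separate atoms. C4-N6 is drawn double in the ring and triple in the product; C7-O1 is drawn single in the ring and double in the product. The changed group sits across the furan ring from C4, on a carbon that is bonded to no reacting atom. The products are carbon dioxide, built from C7, O1 and the carbonyl oxygen, and a furan that keeps its changed group and carries the chain C4, N6, S8, drawn with a positive charge on N6 and a negative charge on S8.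

A barrier means, for both members, the height above the reactant at its lowest located minimum; a gap is called only where it is larger than 1.0 kcal/mol; every barrier below is computed at B3LYP-D3(BJ)/def2-SVP in the gas phase; no structure is optimised anew for the other kind of energy: geometries and harmonic frequencies are those of B3LYP-D3(BJ)/def2-SVP; for the free energies every molecule counts as an ideal gas at 1 atm and 298.15 K.

In electronic energy, the tert-butoxy member has a barrier of 32.1 kcal/mol and the 3,5-difluorophenyl member one of 35.4 kcal/mol, a gap of 3.3 kcal/mol with the tert-butoxy member as the lower.

The barriers in free energy are 29.5 kcal/mol for the tert-butoxy member and 31.4 kcal/mol for the 3,5-difluorophenyl member: the tert-butoxy member has the lower barrier, by 1.9 kcal/mol.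

From electronic energy to free energy the tert-butoxy member's barrier moves by -2.6 kcal/mol and the 3,5-difluorophenyl member's by -4.0 kcal/mol; taken as the 3,5-difluorophenyl member's barrier less the tert-butoxy member's, the gap is +3.3 kcal/mol in electronic energy and +1.9 kcal/mol in free energy, a move of 1.4 kcal/mol.

For the 189 pairs counted in this class, which 157 reactions make up, 3.3 kcal/mol is the median size of a barrier's move and 0.2 kcal/mol that of a gap's; eight of ten gaps move by 0.5 kcal/mol or less; of the 73 pairs whose gap is called in electronic energy, the order in free energy is the same in 64, the reverse in none and too close to call in 9; this pair is one of those counted.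

Where a further pair of the class comes in, the gap in electronic energy stands for the gap in free energy, give or take 0.5 kcal/mol in eight cases of ten; the barriers themselves move at least twice as far: 3.3 kcal/mol in the median against 0.2 kcal/mol; what is counted is what the change of the kind of energy does to a pair's gap, not the error of the harmonic treatment.

With 1.4 kcal/mol, the move of this pair's gap lies beyond the allowance of 0.5 kcal/mol; and the order stands: the lower barrier is the tert-butoxy member's in electronic energy and in free energy.

How often such an estimate holds was counted on some computed cases of the class; for further cases it may hold less often.

Outside that comparison, on the same geometries, the more reliable ωB97M-V/def2-TZVP gives electronic barriers of 38.8 kcal/mol for the tert-butoxy member and 43.9 kcal/mol for the 3,5-difluorophenyl member.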